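In `O=c1o[c:8](-c2ccccc2)[cH:2][cH:4][cH:1]1.C[C:6]#[CH:5]>>C[C:6]1=[CH:5][C@H:1]2C(=O)O[C@:8]1(c1ccccc1)[CH:2]=[CH:4]2`, the bonds that have to be made are C1-C5 and C8-C6, while the bonds that change order are C4-C2, C1-C4, C2-C8 and C5-C6. The step drawn here, read from left to right, is a Diels-Alder reaction of a 2-pyrone with an alkyne. The pyrone `O=c1[cH:1][cH:4][cH:2][c:8](-c2ccccc2)o1` is a six-membered ring of five carbons and one oxygen. Its ring oxygen is bonded to the carbonyl carbon on one side and to C8 on the other. C8 bears the phenyl group and carries no hydrogen; C2, C4 and C1 each bear one hydrogen, and C1 is bonded to the carbonyl carbon. The alkyne `[CH:5]#[C:6]C` is propyne: C6 bears the methyl group, C5 bears a hydrogen, and the two are joined by a triple bond. The two new bonds join the ends of the carbon chain C8, C2, C4, C1 to the two alkyne carbons. C5 attaches to C1, the ring carbon next to the carbonyl group, and C6 attaches to C8, the ring carbon next to the ring oxygen. Within the chain, C2-C8 drops to a single bond, C1-C4 drops to a single bond, and C4-C2 rises to a double bond. C5-C6 passes from a triple to a double bond. The product `C[C:6]1=[CH:5][C@@H:1]2[CH:4]=[CH:2][C@@:8]1(c1ccccc1)OC2=O` holds a new six-membered carbocycle of C1, C4, C2, C8, C6 and C5, and the carbonyl carbon and ring oxygen remain as a bridge between C1 and C8. C1 now bears a hydrogen, the carbonyl carbon, C4 and C5; C8 bears the phenyl group, the ring oxygen, C2 and C6. Barriers from the separated molecules, in electronic energy, in the gas phase, on geometries optimised at B3LYP-D3(BJ)/def2-SVP. At B3LYP/def2-SVP this step's barrier is 30.8 kcal/mol, at B3LYP-D3(BJ)/def2-SVP 20.2 kcal/mol: a move by -10.6 kcal/mol. Its class, 77 steps computed alike, has a median of -10.0 kcal/mol for that change, with eight of ten from -11.0 kcal/mol to -8.9 kcal/mol: this step lies inside that span. For a next step of this class computed alike: add the class's median to the barrier at B3LYP/def2-SVP and allow for 1.1 kcal/mol: in eight of ten or more of these steps the sum lay that near the barrier at B3LYP-D3(BJ)/def2-SVP. This step's own sum, 20.8 kcal/mol, misses its barrier at B3LYP-D3(BJ)/def2-SVP by 0.6 kcal/mol: within the allowance; without the median added the miss is 10.6 kcal/mol; this step is one of the 77 steps counted.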